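`O=C(NC[C:3](O)=[CH2:1])[CH:2]=O`

Look at the ring of four atoms in which everything happens at the saddle point: C1, C3, C2 and H2. Where do these atoms sit in the starting molecule? Take `O=C(NC[C:3](O)=[CH2:1])[CH:2]=O`. C2 is the aldehyde carbon at one end of the chain, and H2 is the hydrogen it carries. C3 is the carbon that bears the hydroxyl group, and it is drawn with a double bond to the methylene end C1.

Now read the product, `O=C1NC[C:3](O)([CH3:1])[C:2]1=O`. What has to change? C3-C2 forms, and with that bond the chain becomes a ring of five members as drawn. C2-H2 breaks and C1-H2 forms, so the aldehyde hydrogen ends up on what is now a methyl group. C3-C1 drops to a single bond. Two bonds form, one breaks, and all of this is written as one step.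

The structures of the saddle point and of the minima on both sides were optimised at B3LYP-D3(BJ)/def2-SVP. The other levels are single points on those structures. So you have these questions. How high is the barrier of this step? And by how much does that number differ when another level evaluates the same structures?

Before any energy, you need the convention: energies are given in electronic energy at B3LYP-D3(BJ)/def2-SVP in the gas phase, unless something else is named, and a barrier is counted from the minimum at the reactant end of the path.

Start with the barriers, taking the level of the geometries, then its partner, then the third level. In the calculation, keeping the structures of the saddle point and of the minima on both sides as B3LYP-D3(BJ)/def2-SVP gave them, the barrier in electronic energy above the minimum at the reactant end of the path in the gas phase is 53.3 kcal/mol at B3LYP-D3(BJ)/def2-SVP, 54.5 kcal/mol at B3LYP/def2-SVP and 52.4 kcal/mol at ωB97M-V/def2-TZVP.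

What about the energy of the ring closure as a whole? At the geometry's own level you find a reaction energy of -16.7 kcal/mol in electronic energy between the minima at the two ends of the path at B3LYP-D3(BJ)/def2-SVP in the gas phase. The second level yields a reaction energy of -15.8 kcal/mol in electronic energy between the minima at the two ends of the path at B3LYP/def2-SVP//B3LYP-D3(BJ)/def2-SVP in the gas phase. The third level returns a reaction energy of -20.2 kcal/mol in electronic energy between the minima at the two ends of the path at ωB97M-V/def2-TZVP//B3LYP-D3(BJ)/def2-SVP in the gas phase.

Now set each of the other barriers against the one you started from. For the second level, in electronic energy in the gas phase, the change from B3LYP-D3(BJ)/def2-SVP to B3LYP/def2-SVP//B3LYP-D3(BJ)/def2-SVP raises the barrier, counted from the minimum at the reactant end of the path, by 1.2 kcal/mol. For the third level, in electronic energy in the gas phase, the change from B3LYP-D3(BJ)/def2-SVP to ωB97M-V/def2-TZVP//B3LYP-D3(BJ)/def2-SVP moves the barrier, counted from the minimum at the reactant end of the path, by 0.9 kcal/mol, which counts as about the same.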